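Notes to self on one step, drawn as `COC(=O)[C@@:8]12[C@@H](OC)C[C@@H:2]([CH:6]=[CH:4]1)[O:1][C:3]2=O>>COC(=O)[C:8]1=[CH:4][CH:6]=[CH:2]C[C@@H]1OC.O=[C:3]=[O:1]`.

The forecaster reasoned from the first look that the bridged lactone should lose carbon dioxide with both bonds going in one event. As drawn, from left to right, this step is a retro-Diels-Alder loss of carbon dioxide from the bicyclic adduct of a 2-pyrone and an alkene.

Reading the drawing before going on: C8 is quaternary and carries the ester group. C3 is the lactone carbonyl carbon, bonded to C8 and to O1, and O1 is bonded to C2. The six-membered ring runs through C8, C4, C6, C2, a methylene carbon and the methoxy-bearing carbon. C8-C3 and C2-O1 break. C8-C4 and C6-C2 rise to double bonds, C4-C6 drops to a single bond, and O1-C3 rises to a double bond. On the right of the arrow, the ester group stands on C8 of a ring diene, and carbon dioxide is a separate molecule.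

Back to the forecast, which went on to the timing of the two breaking bonds. The forecaster thought that the ester group on C8 would take up the electron deficiency and radical character developing there as C8-C3 stretched (partly a mistake: an ester is an acceptor, and stabilises radical character but not electron deficiency). The forecaster expected this to make that cleavage relatively easy and to let C8-C3 advance furthest. The forecaster reasoned that C2-O1 would leave a partially negative oxygen and would stay shorter. An asynchronous transition state was expected with the carbon-carbon bond longer than the carbon-oxygen bond. The forecaster expected the ester conjugation to bring the barrier down somewhat. The forecaster judged the diene to be only partly formed at the saddle point, so the geometry should sit roughly midway between reactant and product.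

Now the calculation. The saddle point has a single imaginary frequency of 534i cm-1, and the path runs in one stage. How far has each breaking bond stretched there? Take the carbon-carbon bond: the optimised structures have a C8-C3 distance of 1.55 Å at the reactant end of the path and a C8-C3 distance of 1.86 Å at the transition state. The forecast of 2.30 Å for C8-C3 was 0.44 Å too long. The carbon-oxygen bond runs from a C2-O1 distance of 1.46 Å at the reactant end of the path to a C2-O1 distance of 2.12 Å at the transition state. The forecast of 2.10 Å for C2-O1 was 0.02 Å too short, which counts as a hit. The forecast that the carbon-carbon bond would be the longer of the two does not hold.

Lengths alone leave the electrons out of it, and for those, bond orders are Wiberg bond orders in the IAO basis and charges are IAO charges, at B3LYP-D3(BJ)/def2-SVP. The bond order of C2-O1 at the transition state, 0.29, is smaller than that of C8-C3, 0.54. In the ring the saddle point has a bond order of 1.22 for C8-C4 at the transition state, a bond order of 1.38 for C6-C2 and a bond order of 1.50 for C4-C6. On the departing unit there is a bond order of 1.53 for O1-C3. The imaginary mode divides the motion this way: C8-C3 makes up 63% of the stretching of the two breaking bonds in the imaginary mode, and C2-O1 makes up 37% of the stretching of the two breaking bonds in the imaginary mode.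

What about progress along the path, bond by bond? C8-C3 has covered 41% of the way to its product bond order at the transition state, while C2-O1 has covered 68% of the way to its product bond order. C2-O1 is further along than C8-C3 at the transition state. The forecast that C8-C3 would advance furthest does not hold. On average the two breaking bonds stand at 54% of their change in bond order at the transition state. The blind forecast that the transition state would be central holds: the saddle point is central.

Last question: how high is the climb? Unless something else is named, an energy here is an enthalpy at ωB97M-V/def2-TZVP on geometries from B3LYP-D3(BJ)/def2-SVP in the gas phase, and a barrier is counted from the reactant at its lowest located minimum. For the step overall the calculation has a reaction energy of -8.3 kcal/mol in enthalpy between the separate, relaxed molecules of the two sides at ωB97M-V/def2-TZVP//B3LYP-D3(BJ)/def2-SVP in the gas phase. Continuum models come next, two for each of the two solvents. Going from the gas phase to a conductor-like polarizable continuum model of acetonitrile at B3LYP-D3(BJ)/def2-SVP, in electronic energy, lowers the barrier, counted from the reactant at its lowest located minimum, by 1.1 kcal/mol. Going from the gas phase to the SMD (solvation model based on density) continuum model of acetonitrile at B3LYP-D3(BJ)/def2-SVP, in electronic energy, moves the barrier, counted from the reactant at its lowest located minimum, by 0.9 kcal/mol, which counts as about the same. Going from the gas phase to a conductor-like polarizable continuum model of toluene at B3LYP-D3(BJ)/def2-SVP, in electronic energy, moves the barrier, counted from the reactant at its lowest located minimum, by 0.5 kcal/mol, which counts as about the same. Going from the gas phase to the SMD (solvation model based on density) continuum model of toluene at B3LYP-D3(BJ)/def2-SVP, in electronic energy, moves the barrier, counted from the reactant at its lowest located minimum, by 0.4 kcal/mol, which counts as about the same. Now the functionals side by side: the barrier in enthalpy above the reactant at its lowest located minimum in the gas phase, always with the saddle point and the minima on both sides as optimised at B3LYP-D3(BJ)/def2-SVP, comes to 25.7 kcal/mol at B3LYP-D3(BJ)/def2-SVP, 23.6 kcal/mol at B3LYP-D3(BJ)/def2-TZVP, 34.5 kcal/mol at M06-2X/6-31G(d), 32.7 kcal/mol at ωB97X-D/def2-SVP and 32.4 kcal/mol at ωB97M-V/def2-TZVP. The blind forecast of 31.0 kcal/mol for the barrier in enthalpy above the reactant at its lowest located minimum at ωB97M-V/def2-TZVP//B3LYP-D3(BJ)/def2-SVP in the gas phase was 1.4 kcal/mol too low, which counts as a hit.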